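In `C/[CH:4]=[CH:2]/[CH:5]=[C:9](/c1ccccc1)[CH3:6]>>C[CH2:4]/[CH:2]=[CH:5]\[C:9](c1ccccc1)=[CH2:6]`, the bond to make is H6-C4 and the bond to break is H6-C6. C6 starts as the methyl carbon on C9, the carbon that also carries the phenyl ring, and C4 is the alkene carbon at the other end of the diene, bearing the other methyl group. Moving that one hydrogen reshuffles the double bonds as drawn: C6-C9 rises to a double bond, C5-C2 rises to a double bond, C9-C5 drops to a single bond and C2-C4 drops to a single bond. As drawn, from left to right, this step is a [1,5]-sigmatropic hydrogen shift.

Anyone planning a synthesis around this step wants one figure for the climb. How high is it, and which figure is meant? How far does it move with the kind of energy, and how far with the method?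

One convention comes ahead of the numbers: unless the sentence names something else, read every energy as electronic energy at ωB97M-V/def2-TZVP on geometries from B3LYP-D3(BJ)/def2-SVP in the gas phase and every barrier as measured from the reactant at its lowest located minimum. The calculation puts the step at a barrier of 40.4 kcal/mol at ωB97M-V/def2-TZVP//B3LYP-D3(BJ)/def2-SVP in the gas phase, in electronic energy, above the reactant at its lowest located minimum.

Vibrations come next. With zero-point energy in the count, the step stands at a barrier of 37.7 kcal/mol at ωB97M-V/def2-TZVP//B3LYP-D3(BJ)/def2-SVP in the gas phase, in electronic energy with zero-point energy, above the reactant at its lowest located minimum. Enthalpy is the next entry, with a barrier of 37.0 kcal/mol at ωB97M-V/def2-TZVP//B3LYP-D3(BJ)/def2-SVP in the gas phase, in enthalpy, above the reactant at its lowest located minimum. The quantity of activation that enters a rate estimate is the gap between the saddle point and the reactant once thermal motion and disorder are both counted in. In its plain harmonic form it comes to a barrier of 38.9 kcal/mol at ωB97M-V/def2-TZVP//B3LYP-D3(BJ)/def2-SVP in the gas phase, in free energy (harmonic, 1 atm), above the reactant at its lowest located minimum. Treating the low modes differently gives a barrier of 38.6 kcal/mol at ωB97M-V/def2-TZVP//B3LYP-D3(BJ)/def2-SVP in the gas phase, in free energy (low modes after Grimme, 1 atm), above the reactant at its lowest located minimum. Switching the standard state gives a barrier of 38.9 kcal/mol at ωB97M-V/def2-TZVP//B3LYP-D3(BJ)/def2-SVP in the gas phase, in free energy (harmonic, 1 M), above the reactant at its lowest located minimum for the harmonic form. For the low-mode form the same switch gives a barrier of 38.6 kcal/mol at ωB97M-V/def2-TZVP//B3LYP-D3(BJ)/def2-SVP in the gas phase, in free energy (low modes after Grimme, 1 M), above the reactant at its lowest located minimum.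

Now keep the structures and change the method. Keeping the structures of the saddle point and of the minima on both sides as B3LYP-D3(BJ)/def2-SVP gave them, the barrier in electronic energy above the reactant at its lowest located minimum in the gas phase is 37.6 kcal/mol at B3LYP-D3(BJ)/def2-SVP, 40.8 kcal/mol at M06-2X/def2-TZVP, 35.9 kcal/mol at PBE0-D3(BJ)/def2-SVP, 40.2 kcal/mol at ωB97X-D/def2-TZVP and 40.4 kcal/mol at ωB97M-V/def2-TZVP. Set against the level of the geometries, from B3LYP-D3(BJ)/def2-SVP to M06-2X/def2-TZVP//B3LYP-D3(BJ)/def2-SVP the barrier, counted from the reactant at its lowest located minimum, rises by 3.2 kcal/mol; both barriers are in electronic energy in the gas phase. In the same comparison, from B3LYP-D3(BJ)/def2-SVP to PBE0-D3(BJ)/def2-SVP//B3LYP-D3(BJ)/def2-SVP the barrier, counted from the reactant at its lowest located minimum, falls by 1.7 kcal/mol; both barriers are in electronic energy in the gas phase. For the remaining method, from B3LYP-D3(BJ)/def2-SVP to ωB97X-D/def2-TZVP//B3LYP-D3(BJ)/def2-SVP the barrier, counted from the reactant at its lowest located minimum, rises by 2.6 kcal/mol; both barriers are in electronic energy in the gas phase.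

The step ends with a 3.4 kcal/mol reaction energy at B3LYP-D3(BJ)/def2-SVP in the gas phase, in electronic energy, between the minima at the two ends of the path. It also carries a 2.0 kcal/mol reaction energy at ωB97M-V/def2-TZVP//B3LYP-D3(BJ)/def2-SVP in the gas phase, in electronic energy, between the minima at the two ends of the path.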